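I start with what is drawn. `[CH2:9]=[N+:3]=[N-:2]` is a chain of three atoms: C9 at one end, N3 in the middle, N2 at the other end. `[CH2:4]=[C:8](C)CO` has its double bond between C4 and C8. C4 is a bare methylene end. C8 carries a methyl group and a hydroxymethyl group. The two ends of the chain can meet the two ends of the alkene in two ways, and I write both down.

One way joins C9 to C4 and N2 to C8: `[CH2:9]=[N+:3]=[N-:2].C[C:8](CO)=[CH2:4]>>C[C@:8]1(CO)[N:2]=[N:3][CH2:9][CH2:4]1`. This is the substituted carbon at nitrogen path, and it ends in `C[C@@:8]1(CO)[CH2:4][CH2:9][N:3]=[N:2]1`. There C8 is bonded to N2. The other way joins C9 to C8 and N2 to C4: `[CH2:9]=[N+:3]=[N-:2].C[C:8](CO)=[CH2:4]>>C[C@@:8]1(CO)[CH2:9][N:3]=[N:2][CH2:4]1`. This is the substituted carbon at carbon path, and it ends in `C[C:8]1(CO)[CH2:9][N:3]=[N:2][CH2:4]1`. There C8 has four carbon neighbours. Two bonds form on each path. C4-C8 drops to a single bond on both, and C9-N3 drops to a single bond on both. Each drawn product holds a ring of five atoms. That is the fork, and I fix it before asking about energy.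

Now the expectation from the structures. The forecaster reasoned that C9 would be the softer, more nucleophilic end. The forecaster thought that C9 would form the more advanced of the two new bonds. It reasoned that C9 would be the end most sensitive to substituents on its partner. The forecaster judged that N2 would form the longer bond and would tolerate a substituted partner. A C9-C8 bond should push C9 against both the methyl and the hydroxymethyl groups. That pairing should also place C9 on the alkene carbon with the smaller frontier coefficient. A C9-C4 bond should meet the open methylene end with the large coefficient. N2 would then handle C8. The forecaster expected that the substituted carbon at nitrogen path would have the lower barrier.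

A word on energies: energies are given in electronic energy at ωB97M-V/def2-TZVP//B3LYP-D3(BJ)/def2-SVP in the gas phase, unless something else is named, and a barrier is counted from the separated molecules. The blind forecast that the substituted carbon at nitrogen path would have the lower barrier does not hold: the barrier in electronic energy above the separated molecules at ωB97M-V/def2-TZVP//B3LYP-D3(BJ)/def2-SVP in the gas phase on the substituted carbon at carbon path, 18.2 kcal/mol, and that on the substituted carbon at nitrogen path, 17.3 kcal/mol, are about the same.

I want the geometries next. At the transition state of either path the reacting atoms form a ring of five atoms. One convention comes in here: by bond order is meant the Wiberg bond order in the IAO basis, by charge the IAO charge, at B3LYP-D3(BJ)/def2-SVP. I take the substituted carbon at nitrogen path and find 2.24 Å for C9-C4 and 2.37 Å for N2-C8 at the transition state of the substituted carbon at nitrogen path. I turn to the substituted carbon at carbon path and find 2.23 Å for C9-C8 and 2.31 Å for N2-C4 at the transition state of the substituted carbon at carbon path. On that path, C9-C8 and N2-C4 are about equally far along at the transition state of the substituted carbon at carbon path. For the pair, the transition state is early in both paths.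

Now I put the two heights side by side, from the common zero. The barrier in electronic energy above the separated molecules at ωB97M-V/def2-TZVP//B3LYP-D3(BJ)/def2-SVP in the gas phase of the substituted carbon at nitrogen path and that of the substituted carbon at carbon path lie 0.9 kcal/mol apart, which counts as about the same. I accept that and go on: the substituted carbon at nitrogen path and the substituted carbon at carbon path lie too close to name a winner.

What sets the two transition states apart? I begin with the atoms of the chain. The charge on C9 at the transition state of the substituted carbon at carbon path, -0.29 e, and that at the transition state of the substituted carbon at nitrogen path, -0.28 e, are about the same. Then the other end of the chain: the charge on N2 at the transition state of the substituted carbon at carbon path, -0.10 e, is more positive than that at the transition state of the substituted carbon at nitrogen path, -0.14 e.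

C4 and C8 are the atoms left, and I check them path by path. The substituted carbon at carbon path has at its transition state a charge of -0.33 e on C4 at the transition state of the substituted carbon at carbon path and a charge of -0.01 e on C8. The substituted carbon at nitrogen path has at its transition state a charge of -0.30 e on C4 at the transition state of the substituted carbon at nitrogen path and a charge of -0.02 e on C8.

I move on to the two rings as products. The reaction energy in electronic energy between the separate, relaxed molecules of the two sides at ωB97M-V/def2-TZVP//B3LYP-D3(BJ)/def2-SVP in the gas phase on the substituted carbon at carbon path, -37.9 kcal/mol, is higher than that on the substituted carbon at nitrogen path, -41.8 kcal/mol.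

One comparison remains, and I take it from the geometry calculation. The barrier in electronic energy above the separated molecules at B3LYP-D3(BJ)/def2-SVP in the gas phase on the substituted carbon at carbon path, 14.4 kcal/mol, is higher than that on the substituted carbon at nitrogen path, 13.0 kcal/mol.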